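`[H]/N=[C:2](/[O:6][CH:3](C)[OH:1])[C:5](=C)C`

The bonds that change lie in a ring of six reacting atoms at the saddle point: O1, H1, C5, C2, O6 and C3. The starting molecule, `[H]/N=[C:2](/[O:6][CH:3](C)[OH:1])[C:5](=C)C`, carries all six in one chain. C3 bears the hydroxyl oxygen O1 and is linked through O6 to the imidate carbon C2, and C2 holds the isopropenyl carbon C5. The whole step is `[H]/N=[C:2](/[O:6][CH:3](C)[OH:1])[C:5](=C)C>>C[CH:3]=[O:1].C=[CH:5]C.N=[C:2]=[O:6]`.

Read from the drawn structures, the hydrogen H1 passes from oxygen to carbon: O1-H1 breaks and C5-H1 forms. The chain then comes apart at two places, where C3-O6 breaks and C2-C5 breaks. C3-O1 rises to a double bond, and C2-O6 rises to a double bond. Three fragments result: `CC=O`, `C=CC` and `N=C=O`.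

The saddle point and the minima on both sides of it were optimised once, and every further level enters as a single point on those structures. Two things are open. How high is the barrier of this fragmentation at the level that gave the geometries, and what does each of the other levels make of it? What is the energy balance between the two ends of the path at each of them? On the convention used throughout, the level is B3LYP-D3(BJ)/def2-SVP in the gas phase and the energies are given in electronic energy, unless something else is named; a barrier is counted from the minimum at the reactant end of the path.

For the climb from the reactant minimum to the six-membered saddle point, the geometry's own level yields a 53.9 kcal/mol barrier in electronic energy above the minimum at the reactant end of the path at B3LYP-D3(BJ)/def2-SVP in the gas phase. With the dispersion term left out, the result is a 54.1 kcal/mol barrier in electronic energy above the minimum at the reactant end of the path at B3LYP/def2-SVP//B3LYP-D3(BJ)/def2-SVP in the gas phase. The next single point supplies a 64.3 kcal/mol barrier in electronic energy above the minimum at the reactant end of the path at M06-2X/def2-TZVP//B3LYP-D3(BJ)/def2-SVP in the gas phase. The last in the series returns a 62.2 kcal/mol barrier in electronic energy above the minimum at the reactant end of the path at ωB97M-V/def2-TZVP//B3LYP-D3(BJ)/def2-SVP in the gas phase.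

The balance between the intact chain and the three fragments is a separate matter. Here the optimisation level has a reaction energy in electronic energy between the minima at the two ends of the path at B3LYP-D3(BJ)/def2-SVP in the gas phase that comes to -3.8 kcal/mol. The dispersion-free variant has a reaction energy in electronic energy between the minima at the two ends of the path at B3LYP/def2-SVP//B3LYP-D3(BJ)/def2-SVP in the gas phase that comes to -7.4 kcal/mol. Then comes a reaction energy in electronic energy between the minima at the two ends of the path at M06-2X/def2-TZVP//B3LYP-D3(BJ)/def2-SVP in the gas phase that comes to 1.7 kcal/mol. The series closes with a reaction energy in electronic energy between the minima at the two ends of the path at ωB97M-V/def2-TZVP//B3LYP-D3(BJ)/def2-SVP in the gas phase that comes to -0.7 kcal/mol.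

What remains is to set each barrier against that of the optimisation level, for this one saddle point and these levels alone. As for the dispersion correction, at B3LYP-D3(BJ)/def2-SVP, in electronic energy, the D3(BJ) dispersion term moves the barrier, counted from the minimum at the reactant end of the path, by 0.2 kcal/mol, which counts as about the same. For the first of the two remaining levels, in electronic energy in the gas phase, the change from B3LYP-D3(BJ)/def2-SVP to M06-2X/def2-TZVP//B3LYP-D3(BJ)/def2-SVP raises the barrier, counted from the minimum at the reactant end of the path, by 10.4 kcal/mol. For the second, in electronic energy in the gas phase, the change from B3LYP-D3(BJ)/def2-SVP to ωB97M-V/def2-TZVP//B3LYP-D3(BJ)/def2-SVP raises the barrier, counted from the minimum at the reactant end of the path, by 8.3 kcal/mol.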